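`C[CH2:8][CH:3](C)[NH:6][NH:5]N`

The bonds that have to be made and broken, C8-H5, C3-C8 and N5-H5, can be found by the labels on their carbon and nitrogen atoms in `C[CH2:8][CH:3](C)[NH:6][NH:5]N>>C[CH-:3]/[NH+:6]=[N:5]/N.C[CH3:8]`; H5 is the hydrogen that starts on N5. This step is classed by the bonds that change in it: a carbon-hydrogen bond forms, a carbon-carbon bond breaks, a hydrogen-nitrogen bond breaks and a nitrogen-nitrogen single bond becomes a double bond; the other members are steps that start from one molecule, taken from a public data set and computed anew, that share this pattern. For the class it counts which bonds change and which of them share an atom, nothing else in the molecule; no member has more than 10 non-hydrogen atoms. The reactant, `C[CH2:8][CH:3](C)[NH:6][NH:5]N`, is an open chain of three nitrogen atoms with a sec-butyl group on one end, and it carries no formal charge. N6 is that end of the chain: it bears one hydrogen and is bonded to C3, the branching carbon of the sec-butyl group. C3 also carries a methyl group, one hydrogen and C8, a methylene carbon that bears a further methyl group. N5 is the middle nitrogen of the chain, and it holds H5, N6 and a terminal amino group. In this step C8 leaves C3, taking its methyl group with it, and picks up H5 from N5. That two-carbon piece comes away as ethane, `CC`. The other product, `C[CH-:3]/[NH+:6]=[N:5]/N`, is new in two places. A double bond now joins N6 to N5, and N6 bears a formal positive charge. C3, with a methyl group, one hydrogen and N6 as its only neighbours, bears a formal negative charge, which leaves the molecule neutral overall. On geometries from B3LYP-D3(BJ)/def2-SVP throughout: electronic energies in the gas phase, with barriers from the minimum at the reactant end of the path. At B3LYP-D3(BJ)/def2-SVP this step's barrier is 60.7 kcal/mol, at ωB97M-V/def2-TZVP 67.9 kcal/mol: a move by +7.2 kcal/mol. Of its class 57 steps are computed alike: for them that move has a median of +7.3 kcal/mol, and eight of ten lie between +5.9 kcal/mol and +8.8 kcal/mol: this step lies inside that span. What to allow for on a next step of this class computed alike: 1.5 kcal/mol around the barrier at B3LYP-D3(BJ)/def2-SVP with the class's median added, as in eight of ten or more of these steps. Taken as it is, this step's barrier at B3LYP-D3(BJ)/def2-SVP misses the one at ωB97M-V/def2-TZVP by 7.2 kcal/mol; once the median is added the distance is 0.1 kcal/mol (the sum: 68.0 kcal/mol): within the allowance. The 57 steps counted include this step.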